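`COC(OC)[C@:4]12[CH:10]=[CH:8][C@H:6]([CH:9]=[CH:3]1)[CH2:11][CH2:2]2>>COC(OC)[c:4]1[cH:10][cH:8][cH:6][cH:9][cH:3]1.[CH2:11]=[CH2:2]`

`c1coc([C@@:4]23[CH:10]=[CH:8][C@@H:6]([CH:9]=[CH:3]2)[CH2:11][CH2:2]3)c1>>c1coc(-[c:4]2[cH:10][cH:8][cH:6][cH:9][cH:3]2)c1.[CH2:11]=[CH2:2]`

The two reactions drawn here belong to one class: read from left to right, each is a retro-Diels-Alder loss of an alkene from a bicyclooctadiene to an arene.

One change between the two drawings: the group on C4, dimethoxymethyl in the dimethoxymethyl member and 2-furyl in the 2-furyl member; the rest of the skeleton and all the labels are the same. The skeleton is a bicyclooctadiene with bridgeheads C4 and C6, and C6 carries a hydrogen. Three two-carbon bridges run between them: C10 and C8, C3 and C9, C2 and C11. The first two are carbon-carbon double bonds, and the third is saturated. Two bonds break, C4-C2 and C6-C11, one at each bridgehead, both in the saturated bridge. No bond forms between atoms that start apart. C11-C2 rises to a double bond, and those two carbons leave as ethene. The six atoms C4, C10, C8, C6, C9 and C3 stay in their ring, which becomes a benzene ring.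

The changed group sits directly on C4, an atom that loses a bond, and stays attached there. In the dimethoxymethyl member, the atom on C4 is a carbon carrying two methoxy groups and a hydrogen. In the 2-furyl member, it is the furan ring carbon next to the ring oxygen. No bond inside either group breaks or forms as drawn. Ethene is one product in both members; the other is the arene, a benzene ring bearing dimethoxymethyl in the dimethoxymethyl member and 2-furyl in the 2-furyl member.

Both kinds of energy are computed on one set of geometries, optimised at B3LYP-D3(BJ)/def2-SVP, with the harmonic frequencies from there; two barriers that lie 1.0 kcal/mol or less apart count as too close to call; the level B3LYP-D3(BJ)/def2-SVP and the gas phase apply to every barrier here; either member's barrier starts from the reactant at its lowest located minimum; a free energy here means 298.15 K and an ideal gas at 1 atm for every molecule.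

In electronic energy the barrier is 28.1 kcal/mol for the dimethoxymethyl member and 24.7 kcal/mol for the 2-furyl member; the 2-furyl member's is the lower by 3.4 kcal/mol.

The dimethoxymethyl member comes to a barrier of 24.7 kcal/mol in free energy, the 2-furyl member to one of 22.0 kcal/mol, a gap of 2.7 kcal/mol with the 2-furyl member as the lower.

The barriers move by -3.4 kcal/mol for the dimethoxymethyl member and by -2.7 kcal/mol for the 2-furyl member between electronic energy and free energy; the gap between the two, counted as the 2-furyl member's barrier less the dimethoxymethyl member's, changes from -3.4 kcal/mol to -2.7 kcal/mol, by 0.7 kcal/mol.

Among 130 counted pairs that 110 reactions of the class form, a gap moves by 0.2 kcal/mol in the median where a barrier moves by 2.9 kcal/mol (sizes alone), and by 0.6 kcal/mol or less in eight pairs of ten; of the 61 pairs whose gap is called in electronic energy, the order in free energy is the same in 60, the reverse in none and too close to call in 1; the class's count takes in this pair too.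

Turning to a further pair of the class, the gap in free energy is estimated as the gap in electronic energy, plus or minus 0.6 kcal/mol in eight cases of ten; against a gap's 0.2 kcal/mol, a barrier's own median move is 2.9 kcal/mol: twice as much or more; these numbers leave aside how near the harmonic treatment comes to the truth.

This pair's gap moves by 0.7 kcal/mol, beyond the allowance of 0.6 kcal/mol; the order of the two holds, with the 2-furyl member the lower in electronic energy as in free energy.

How often such an estimate holds was counted on some computed cases of the class; for further cases it may hold less often.

With the geometries unchanged, a better level, ωB97M-V/def2-TZVP, gives electronic barriers of 34.8 kcal/mol for the dimethoxymethyl member and 32.6 kcal/mol for the 2-furyl member.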